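`C[C:9](O)=[O:2].C[CH2:1][CH3:8]`

Six atoms make up the ring in which the bonds change at the saddle point: C9, O2, H1, C1, C8 and H8. Two of them come from the acid `C[C:9](=[O:2])O`, namely the carbonyl carbon C9 and its doubly bonded oxygen O2. The other four come from propane, `C[CH2:1][CH3:8]`: the middle carbon C1 with its hydrogen H1, and one methyl carbon C8 with its hydrogen H8.

What has to happen inside this ring? The labelled reaction is `C[C:9](O)=[O:2].C[CH2:1][CH3:8]>>C[CH:1]=[CH2:8].C[CH:9](O)[OH:2]`. The bond H1-C1 breaks and O2-H1 forms. The bond H8-C8 breaks and C9-H8 forms. Propane thus hands two neighbouring hydrogens across to the carbonyl group.

What is left on each side? C1-C8 rises to a double bond, which leaves propene, `[CH2:8]=[CH:1]C`. C9-O2 drops to a single bond, and the acid ends as `CC(O)O`, a carbon that carries two hydroxyl groups, a methyl group and the hydrogen H8.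

Where do the geometries come from? The saddle point and the minima on both sides were optimised at B3LYP-D3(BJ)/def2-SVP in the gas phase. Every other level named below is a single point on those geometries. For the energies, what follows is electronic energy at B3LYP-D3(BJ)/def2-SVP in the gas phase wherever nothing else is named, with each barrier counted from the separated molecules.

Four bonds to hydrogen are made or broken in the same step. How high is the barrier for that, and how does the number move when the level changes while the geometries stay as they are?

The shifts come before the barriers themselves. What does leaving out the dispersion term, with the same basis set, do to the barrier? The calculation gives that in electronic energy in the gas phase, the change from B3LYP-D3(BJ)/def2-SVP to B3LYP/def2-SVP//B3LYP-D3(BJ)/def2-SVP raises the barrier, counted from the separated molecules, by 4.6 kcal/mol.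

Next in line is a level with another name and another basis set. For this saddle point the calculation gives that in electronic energy in the gas phase, the change from B3LYP-D3(BJ)/def2-SVP to M06-2X/def2-TZVP//B3LYP-D3(BJ)/def2-SVP raises the barrier, counted from the separated molecules, by 5.8 kcal/mol.

The third level shares its basis set with the one just treated. Here the calculation gives that in electronic energy in the gas phase, the change from B3LYP-D3(BJ)/def2-SVP to ωB97M-V/def2-TZVP//B3LYP-D3(BJ)/def2-SVP raises the barrier, counted from the separated molecules, by 7.5 kcal/mol.

What are the barriers themselves, taken in the same order of levels? According to the calculation, with the saddle point and the minima on both sides kept as optimised at B3LYP-D3(BJ)/def2-SVP, the barrier in electronic energy above the separated molecules in the gas phase comes to 60.3 kcal/mol at B3LYP-D3(BJ)/def2-SVP, 64.9 kcal/mol at B3LYP/def2-SVP, 66.1 kcal/mol at M06-2X/def2-TZVP and 67.8 kcal/mol at ωB97M-V/def2-TZVP.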